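`C[B:3](C)[O:9][CH:6]=[CH2:5].C[C@H](Br)[CH:7]=[O:2]`

We start with the ring of six atoms in which the bonds change: B3, O9, C6, C5, C7 and O2, and from O2 back to B3. Let us put the step on the board as drawn: `C[B:3](C)[O:9][CH:6]=[CH2:5].C[C@H](Br)[CH:7]=[O:2]>>C[C@H](Br)[C@@H:7]([CH2:5][CH:6]=[O:9])[O:2][B:3](C)C`. As drawn, from left to right, this step is an aldol addition of a boron enolate to an aldehyde over a ring of six in which boron passes from the enolate's oxygen to the aldehyde's. Partner A is `[CH2:5]=[CH:6][O:9][B:3](C)C`, which bears B3, C5, C6 and O9, and partner B is `C[C@H](Br)[CH:7]=[O:2]`, which bears O2 and C7.

Now we read the drawing. Around the ring, C5-C7 forms and B3-O2 forms, and O9-B3 breaks. C6-O9 rises to a double bond, while C5-C6 and O2-C7 each drop to a single bond. Boron carries two methyl groups on both sides of the arrow. C5 is a methylene end, C6 carries one hydrogen, and C7 carries one hydrogen and the carbon that bears the bromine and a methyl group.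

That leaves us with open questions. How far apart are C5 and C7 when the system crosses the saddle point? Has boron reached for O2 by then, and has it let go of O9? How far has each bond come, and where between reactant and product does the saddle point lie? What does it cost to bend each partner? How high is the climb, and where does the step end?

Let us go to the saddle point, where the calculation has the six ring atoms in a chair. The optimised structure has lengths of 2.42 Å for C5-C7 and 1.63 Å for B3-O2 and 1.50 Å for O9-B3 at the transition state. For scale, we write beside these O9-B3 at 1.38 Å at the reactant end of the path, B3-O2 at 1.37 Å at the product end of the path and C5-C7 at 1.52 Å.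

Now we take each bond in turn. Bond orders are Wiberg bond orders in the IAO basis, at B3LYP-D3(BJ)/def2-SVP. C5-C7 has made 23% of its change in bond order at the transition state, B3-O2 has made 49% of its change in bond order, and O9-B3 has made 29% of its change in bond order. Looking at the two new bonds, the bond order of C5-C7 at the transition state, 0.23, is smaller than that of B3-O2, 0.62. At the transition state, C5-C7 is less advanced than B3-O2, and at the transition state, B3-O2 is further along than O9-B3. Where does that place the saddle point along the path? The saddle point is early, and the three forming and breaking bonds have made 34% of their change in bond order on average at the transition state.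

We turn to the energies. Unless the sentence names something else, read every energy as electronic energy at ωB97M-V/def2-TZVP on geometries from B3LYP-D3(BJ)/def2-SVP in the gas phase and every barrier as measured from the complex of the two partners. Which pairing of frontier orbitals across the two partners has the narrower gap? The gap from the HOMO of partner A to the LUMO of partner B at B3LYP-D3(BJ)/def2-SVP, 5.3 eV, is smaller than the gap from the HOMO of partner B to the LUMO of partner A at B3LYP-D3(BJ)/def2-SVP, 7.4 eV. What does the bending cost? The electronic distortion energy of partner A at B3LYP-D3(BJ)/def2-SVP in the gas phase, 30.7 kcal/mol, is larger than that of partner B, 6.7 kcal/mol. With the partners bent into those shapes, the calculation finds an electronic interaction energy of -37.2 kcal/mol between the two distorted partners at the transition state at B3LYP-D3(BJ)/def2-SVP in the gas phase.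

How high is the climb? The calculation gives a barrier of 8.2 kcal/mol above the complex of the two partners, in electronic energy at ωB97M-V/def2-TZVP//B3LYP-D3(BJ)/def2-SVP in the gas phase. And where does the step end? The computed path closes with a reaction energy of -24.5 kcal/mol between the minima at the two ends of the path, in electronic energy at ωB97M-V/def2-TZVP//B3LYP-D3(BJ)/def2-SVP in the gas phase.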